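One bond has to be made and two broken in `C[Se@@:1](=[O:5])[C:8]1(CC#N)CC[CH2:3]1>>C[Se:1][OH:5].N#CC[C:8]1=[CH:3]CC1`: H3-O5 forms, while H3-C3 and C8-Se1 break. As drawn, from left to right, this step is a selenoxide syn elimination. The reactant `C[Se@@:1](=[O:5])[C:8]1(CC#N)CC[CH2:3]1` is built on a cyclobutane ring. Its ring carbon C8 carries no hydrogen: it bears the selenium atom Se1 and a cyanomethyl side chain, in which a methylene group links the ring to the cyano group. Se1 is a stereocentre as drawn, with a methyl group, C8 and the doubly bonded oxygen O5 around it. C3, the ring methylene joined directly to C8, supplies the hydrogen H3, and O5 receives it. At the saddle point the reacting atoms H3, C3, C8, Se1 and O5 form a ring of five atoms. The step gives two products. In `C[Se:1][OH:5]`, Se1-O5 drops to a single bond, O5 now bears the former H3, and Se1 bears the methyl group and O5 alone. In the cyclobutene `N#CC[C:8]1=[CH:3]CC1`, C3-C8 rises to a double bond, C3 bears one hydrogen, and C8 bears the cyanomethyl side chain. Barriers from the reactant at its lowest located minimum, in electronic energy, in the gas phase, on geometries optimised at B3LYP-D3(BJ)/def2-SVP. At M06-2X/def2-TZVP this step's barrier is 26.2 kcal/mol, at ωB97M-V/def2-TZVP 27.1 kcal/mol: a move by +0.9 kcal/mol. The 151 steps of its class computed alike show +0.7 kcal/mol in the median for that change, eight of ten between +0.4 kcal/mol and +1.1 kcal/mol: this step lies inside that span. On a next step computed alike the M06-2X/def2-TZVP barrier and the class's median together estimate the barrier that ωB97M-V/def2-TZVP would give, allowance 0.4 kcal/mol: eight of ten or more of the steps counted came within the allowance. Left as it stands, this step's 26.2 kcal/mol at M06-2X/def2-TZVP lies 0.9 kcal/mol from its barrier at ωB97M-V/def2-TZVP; the sum comes to 26.9 kcal/mol with the median, 0.2 kcal/mol away: within the allowance. This step is not among the 151 steps counted.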